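`[H]/N=[C:4](/[NH:7]N)[C:9](C)(C)C`

Four atoms make up the ring in which everything changes: C4, N7, H7 and C9. In the reactant of the amino member, `[H]/N=[C:4](/[NH:7]N)[C:9](C)(C)C`, H7 is bonded to N7, N7 to C4, and C4 to the tert-butyl carbon C9. In the products, `C[CH:9](C)C` and `N=[C:4]=[N:7]N`, the former H7 is bonded to C9. Read off the drawings, C9-H7 forms, N7-H7 breaks, C9-C4 breaks, and N7-C4 rises to a double bond. The whole step is `[H]/N=[C:4](/[NH:7]N)[C:9](C)(C)C>>C[CH:9](C)C.N=[C:4]=[N:7]N`.

What is changed? Only the group on N7: an amino group in one member, an acetyl group in `[H]/N=[C:4](/[NH:7]C(C)=O)[C:9](C)(C)C`. It stands directly on an atom that gives up a bond to hydrogen. What does that do to the barrier, and what to the four-membered ring at the saddle point?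

A convention is needed before any energy is named: energies are given in electronic energy at B3LYP-D3/TZVP in the gas phase, unless something else is named, and a barrier is counted from the reactant as the data set optimised it on its own. The energies are the RGD1 data set's own, at B3LYP-D3/TZVP; the set assigned each saddle point to its reaction with a trained classifier and reports no path followed from any of them at a DFT level; bond orders and charges are ours, at B3LYP-D3(BJ)/def2-SVP on the data set's geometries. On the barrier itself, from the amino member to the acetyl member the barrier in electronic energy at B3LYP-D3/TZVP in the gas phase (above the reactant as the data set optimised it on its own) goes up by 5.2 kcal/mol, from 90.5 kcal/mol to 95.7 kcal/mol.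

The varied group stands on N7. The bond to ask about next is N7-H7. How long is it at each saddle point? In the optimised structures, N7-H7 at the transition state of the acetyl member, 1.34 Å, is longer than that bond at the transition state of the amino member, 1.28 Å. H7 is handed to C9, and for that contact C9-H7 at the transition state of the amino member, 1.43 Å, is longer than that bond at the transition state of the acetyl member, 1.36 Å. What of the carbon-carbon bond that is given up? Here C9-C4 at the transition state of the acetyl member, 2.05 Å, is shorter than that bond at the transition state of the amino member, 2.15 Å.

Lengths alone do not say how far a bond has changed, and a scale must be fixed: the bond orders are of Wiberg's kind, in the IAO basis and the charges are IAO charges, at B3LYP-D3(BJ)/def2-SVP on the data set's geometries. On that scale, at the transition state of the amino member, C9-C4 is further along than C9-H7. As to where the saddle point lies between the two sides, the transition state is central in both members.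

Where does the step finish in energy? The calculation finds that the reaction energy in electronic energy at B3LYP-D3/TZVP in the gas phase (between the molecules of the two sides, each as the data set optimised it on its own) for the acetyl member, 22.4 kcal/mol, is higher than that for the amino member, 21.2 kcal/mol.

What charge sits on each ring atom? For the nitrogen that bears the varied group, the charge on N7 at the transition state of the acetyl member, -0.43 e, is more negative than that at the transition state of the amino member, -0.27 e. For its carbon neighbour, the charge on C4 at the transition state of the amino member, 0.27 e, is more negative than that at the transition state of the acetyl member, 0.32 e. For the tert-butyl carbon, the charge on C9 at the transition state of the amino member, -0.11 e, and that at the transition state of the acetyl member, -0.10 e, are about the same. For the hydrogen, the charge on H7 at the transition state of the acetyl member, 0.32 e, is more positive than that at the transition state of the amino member, 0.28 e.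

Does the charge on H7 go along with the barrier in this pair?

In this pair the lower barrier in electronic energy at B3LYP-D3/TZVP in the gas phase goes with the less positive charge on H7 at the transition state.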